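`CO[C:4](=[O:2])[CH-:6][N+:8]#[C:3]c1ccc(F)cc1>>CO[c:4]1[o:2][c:3](-c2ccc(F)cc2)[n:8][cH:6]1`

`CO[C:4](=[O:2])[CH-:6][N+:8]#[C:3]C(C)C>>CO[c:4]1[o:2][c:3](C(C)C)[n:8][cH:6]1`

Read from left to right, both reactions drawn here are of one class: each is a ring closure of a C-acyl nitrile ylide to an oxazole.

The one change between the two reactions is the group on C3: a 4-fluorophenyl group in the 4-fluorophenyl member, an isopropyl group in the isopropyl member. C3 is a reacting atom, so the changed group sits directly on an atom that gains a bond. Each reactant is a nitrile ylide. C3 is joined by a triple bond to the positively charged N8, N8 is bonded to the negatively charged C6, which bears one hydrogen, and C6 is bonded to C4, the carbonyl carbon of a methyl ester. C4 also holds the carbonyl oxygen O2 and a methoxy group. In both members, the one new bond is C3-O2, which closes the ring; no bond breaks outright. C4-O2 drops to a single bond, C6-C4 rises to a double bond, and C3-N8, triple in the ylide, is drawn as a double bond in the ring. The formal charges on C6 and N8 disappear. Each product is an oxazole, a neutral five-membered ring with one oxygen and one nitrogen. C3 stands between O2 and N8, the methoxy group remains on C4, and C6 keeps its hydrogen.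

A barrier means, for both members, the height above the reactant at its lowest located minimum; the energies at both levels rest on the geometries optimised at B3LYP-D3(BJ)/def2-SVP; no lower barrier is named where the two lie within 1.0 kcal/mol; the numbers compared are electronic energies in the gas phase. The 4-fluorophenyl member's barrier stands at 7.1 kcal/mol and the isopropyl member's at 7.1 kcal/mol at B3LYP-D3(BJ)/def2-SVP: the two are the same to the tenth, too close to call. At ωB97M-V/def2-TZVP the calculation gives 7.2 kcal/mol for the 4-fluorophenyl member and 5.3 kcal/mol for the isopropyl member: the two lie 1.9 kcal/mol apart, and the isopropyl member has the lower barrier. The barriers move by +0.1 kcal/mol for the 4-fluorophenyl member and by -1.8 kcal/mol for the isopropyl member between B3LYP-D3(BJ)/def2-SVP and ωB97M-V/def2-TZVP; the gap, the isopropyl member's barrier less the 4-fluorophenyl member's, goes from 0.0 kcal/mol to -1.9 kcal/mol: a move of 1.9 kcal/mol. Across 39 counted pairs of 40 reactions in this class, the median size of a barrier's move is 0.8 kcal/mol, that of a gap's move 0.7 kcal/mol; 1.1 kcal/mol or less is the move of eight gaps in ten; taken over the 23 pairs whose gap is called at B3LYP-D3(BJ)/def2-SVP: the same order at ωB97M-V/def2-TZVP in 12, the other order in none, too close to call in 11; this pair is among those counted. If a further pair of this class is in question, the gap at ωB97M-V/def2-TZVP is estimated as the gap at B3LYP-D3(BJ)/def2-SVP, plus or minus 1.1 kcal/mol in eight cases of ten; the barriers themselves move somewhat further: 0.8 kcal/mol in the median against 0.7 kcal/mol, less than twice as far; none of these numbers says how accurate either level is. The gap of this pair moves by 1.9 kcal/mol, which lies beyond the 1.1 kcal/mol that covers eight cases of ten; the order of the two is too close to call at B3LYP-D3(BJ)/def2-SVP and called at ωB97M-V/def2-TZVP, with the isopropyl member the lower.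

How often such an estimate holds was counted on some computed cases of the class; for further cases it may hold less often.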